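Look at this molecule with me: `C[S@@:2](=[O:1])[C:10](C)([CH3:8])[CH2:5]C(F)F`. Sulfur carries an oxygen and a methyl group, and it is bonded to C10. That carbon holds two methyl groups and a side chain that ends in a carbon with two fluorines. How can such a molecule come apart? The oxygen on sulfur takes up a hydrogen from a carbon next to C10, and C10-S2 breaks in the same step. You have two kinds of carbon to choose from, and there the paths fork.

The methyl hydrogen path takes H8 from C8, a methyl carbon: `C[S@@:2](=[O:1])[C:10](C)(CC(F)F)[CH3:8]>>C[S:2][OH:1].C[C:10](CC(F)F)=[CH2:8]`. The methylene hydrogen path takes H5 from C5, the methylene carbon of the side chain: `C[S@@:2](=[O:1])[C:10](C)(C)[CH2:5]C(F)F>>C[S:2][OH:1].C[C:10](C)=[CH:5]C(F)F`. Count the bonds on each path. One bond forms and two break: H8-O1 forms while H8-C8 and C10-S2 break on the methyl hydrogen path, and H5-O1 forms while H5-C5 and C10-S2 break on the methylene hydrogen path. The sulfur fragment is the same on both paths, `CSO`. The alkenes are different: `[CH2:8]=[C:10](C)CC(F)F` on one path, `C[C:10](C)=[CH:5]C(F)F` on the other. C8-C10 gains double-bond character on the methyl hydrogen path, C5-C10 on the methylene hydrogen path, and on both paths O1-S2 drops from a double to a single bond.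

So you have two open questions. What does each transition state look like, and how high is each barrier?

Take the bonds now, and note that by bond order is meant the Wiberg bond order in the IAO basis, by charge the IAO charge, at B3LYP-D3(BJ)/def2-SVP. On the methyl hydrogen path, H8-O1 stands at 48% of its change in bond order at the transition state of the methyl hydrogen path, and H8-C8 stands at 50% of its change in bond order. For the bond to sulfur, C10-S2 stands at 55% of its change in bond order. Now walk the other path in the same way. Here H5-O1 stands at 51% of its change in bond order at the transition state of the methylene hydrogen path, and H5-C5 stands at 52% of its change in bond order. Sulfur again: C10-S2 stands at 50% of its change in bond order. And where do these saddle points stand on their paths? The transition state is central in both paths.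

On to the heights. Unless something else is named, barriers are counted from the reactant at its lowest located minimum and given in electronic energy, in the gas phase, at ωB97M-V/def2-TZVP//B3LYP-D3(BJ)/def2-SVP. What do the two barriers come to? In the calculation, going from the methyl hydrogen path to the methylene hydrogen path lowers the barrier in electronic energy above the reactant at its lowest located minimum at ωB97M-V/def2-TZVP//B3LYP-D3(BJ)/def2-SVP in the gas phase by 2.6 kcal/mol, from 34.1 kcal/mol to 31.5 kcal/mol. As for the verdict, the methylene hydrogen path is favoured over the methyl hydrogen path, of the paths computed.

What sets the two transition states apart? Begin with the moving hydrogen, and ask how its two bonds stand to each other. H8-C8 and H8-O1 are about equally far along at the transition state of the methyl hydrogen path, and at the transition state of the methylene hydrogen path, H5-C5 and H5-O1 are about equally far along. Next, the charges on the atoms that both paths share. The two paths are about the same in the charge on C10, the charge on S2 and the charge on O1, all at the transition state. Turn then to the atoms that belong to one path alone: the hydrogen that moves and the carbon that gives it up. The methyl hydrogen path shows a charge of 0.23 e on H8 at the transition state of the methyl hydrogen path and a charge of -0.44 e on C8. The methylene hydrogen path shows a charge of 0.24 e on H5 at the transition state of the methylene hydrogen path and a charge of -0.34 e on C5.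

And what about the two product sides, once the molecules are apart and relaxed? The reaction energy in electronic energy between the separate, relaxed molecules of the two sides at ωB97M-V/def2-TZVP//B3LYP-D3(BJ)/def2-SVP in the gas phase on the methylene hydrogen path, 18.9 kcal/mol, is higher than that on the methyl hydrogen path, 17.5 kcal/mol. One last look for you, with the energies from the geometry calculation itself: the barrier in electronic energy above the reactant at its lowest located minimum at B3LYP-D3(BJ)/def2-SVP in the gas phase on the methylene hydrogen path, 19.5 kcal/mol, is lower than that on the methyl hydrogen path, 22.6 kcal/mol.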